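The forecaster saw two structures, the bonds that change, the level and the medium. It saw no number of the calculation. The reaction in front of it was this: `Cl[C:9]1=[CH:8][CH:1]=[CH:2]C1.O=C1C=CC(=O)[CH:5]=[C:6]1Br>>O=C1C=CC(=O)[C@H:5]2[C@@:9]3(Cl)C[C@H:2]([CH:1]=[CH:8]3)[C@@:6]12Br`.

As drawn, from left to right, this step is a Diels-Alder reaction.

Partner A is `Cl[C:9]1=[CH:8][CH:1]=[CH:2]C1`, which bears C1, C2, C8 and C9, and partner B is `O=C1C=CC(=O)[C:6](Br)=[CH:5]1`, which bears C5 and C6. C9 bears the chlorine and C6 the bromine, while C5 bears a hydrogen. Two bonds form, C9-C5 and C2-C6.

The first thing to estimate was the height of the barrier. Partner B was expected to be strongly short of electrons, with both carbonyl groups and the bromine pulling on C5-C6. The forecaster reasoned that partner A would already be fixed in its reactive shape by the ring. It judged the pair to be very reactive. It reasoned that the two halogens should still add something to the barrier at the new bonds. The forecaster concluded with one figure for the climb in free energy.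

The second thing was the pair of forming bonds. The forecaster reasoned that C6 would be hard to approach, since it carries the bromine and ends up fully substituted next to a carbonyl group. C2-C6 was therefore expected to stay the longer bond. C9-C5 should be the shorter one, since C5 carries no halogen and would meet C9 freely.

The third thing was the place of the transition state along the path. The forecaster argued that partner B was strongly activated. It assumed that turning two pi bonds into two sigma bonds should release energy. The forecaster concluded that the transition state should lie early.

Now the calculation, and the climb comes first. Unless something else is named, an energy here is a free energy (harmonic, 1 M) at M06-2X/def2-TZVP on geometries from B3LYP-D3(BJ)/def2-SVP in the gas phase and a barrier is counted from the separated molecules. This step's numbers are for its exo transition state, which lies above the endo one. The electronic surface has a barrier of 8.6 kcal/mol in electronic energy above the separated molecules at B3LYP-D3(BJ)/def2-SVP in the gas phase. Among the free energies, one set of structures, the saddle point and the minima on both sides as optimised at B3LYP-D3(BJ)/def2-SVP, gives a barrier in free energy (harmonic, 1 M) above the separated molecules in the gas phase of 22.3 kcal/mol at B3LYP-D3(BJ)/def2-SVP, 22.2 kcal/mol at B3LYP-D3(BJ)/6-31G(d), 27.2 kcal/mol at B3LYP-D3(BJ)/def2-TZVP, 27.5 kcal/mol at ωB97X-D/def2-SVP and 29.6 kcal/mol at M06-2X/def2-TZVP. The blind forecast of 20.0 kcal/mol for the barrier in free energy (harmonic, 1 M) above the separated molecules at M06-2X/def2-TZVP//B3LYP-D3(BJ)/def2-SVP in the gas phase turned out 9.6 kcal/mol too low.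

What goes into that climb? Bending each partner into its saddle-point form has a cost: the electronic distortion energy of partner B at B3LYP-D3(BJ)/def2-SVP in the gas phase, 15.5 kcal/mol, is smaller than that of partner A, 20.4 kcal/mol. Against that cost stands an electronic interaction energy of -27.4 kcal/mol between the two distorted partners at the transition state at B3LYP-D3(BJ)/def2-SVP in the gas phase. On the frontier orbitals of the separated partners, the gap from the HOMO of partner A to the LUMO of partner B at B3LYP-D3(BJ)/def2-SVP, 2.1 eV, is smaller than the gap from the HOMO of partner B to the LUMO of partner A at B3LYP-D3(BJ)/def2-SVP, 6.8 eV. For the step from end to end, the calculation arrives at a reaction energy that comes to -4.7 kcal/mol in free energy (harmonic, 1 M) between the separate, relaxed molecules of the two sides at M06-2X/def2-TZVP//B3LYP-D3(BJ)/def2-SVP in the gas phase.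

How long are the forming bonds at the saddle point? The optimised structure has a C9-C5 distance of 2.25 Å at the transition state. The forecast of 2.12 Å for C9-C5 turned out 0.13 Å too short, which counts as a hit. For the other new bond, the same structure has a C2-C6 distance of 2.17 Å. The forecast of 2.38 Å for C2-C6 turned out 0.21 Å too long. The guess that C2-C6 would stay the longer bond does not hold: at the saddle point it is slightly shorter than C9-C5. In the finished product these two bonds stand at a C9-C5 distance of 1.59 Å at the product end of the path and a C2-C6 distance of 1.56 Å.

The remaining question concerns electrons and bond orders. By bond order is meant the Wiberg bond order in the IAO basis, by charge the IAO charge, at B3LYP-D3(BJ)/def2-SVP. Between the partners, partner A has given up 0.22 e of charge at the transition state, and partner B has taken up 0.22 e of charge at the transition state.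

How far have the bonds come at the saddle point? The bond order of C9-C5 at the transition state, 0.36, and that of C2-C6, 0.40, are about the same. Within partner A the calculation shows a bond order of 1.33 for C9-C8 at the transition state, a bond order of 1.48 for C8-C1 and a bond order of 1.34 for C1-C2. Partner B contributes a bond order of 1.34 for C5-C6.

Measured against the two ends of the path, C9-C5 stands at 39% of its change in bond order, and C2-C6 stands at 42% of its change in bond order. On average the two forming bonds stand at 41% of their change in bond order. C2-C6 and C9-C5 are about equally far along at the transition state, and the calculation assigns a synchronicity of 0.96 at the transition state. Along the path the bonds change in one stage. The blind forecast that the transition state would be early does not hold: the transition state is central.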